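`CC(=O)[CH:8]=[N+:9]=[N-:7].COC(OC)[C:3]#[CH:2]`

One group separates the two reactions: the acetyl group on C8 of `CC(=O)[CH:8]=[N+:9]=[N-:7]` gives way to the methoxycarbonyl group of `COC(=O)[CH:8]=[N+:9]=[N-:7]`, and the partner `C#CC(OC)OC` stays unchanged. Each group joins C8 through a carbonyl carbon. On that carbon the acetyl group carries a methyl group, and the methoxycarbonyl group carries a methoxy oxygen.

Drawn with labels, the acetyl reaction is `CC(=O)[CH:8]=[N+:9]=[N-:7].COC(OC)[C:3]#[CH:2]>>COC(OC)[C:3]1=[CH:2][C@H:8](C(C)=O)[N:9]=[N:7]1`, and the methoxycarbonyl reaction is `COC(=O)[CH:8]=[N+:9]=[N-:7].COC(OC)[C:3]#[CH:2]>>COC(=O)[C@@H:8]1[N:9]=[N:7][C:3](C(OC)OC)=[CH:2]1`. Two bonds form, C8-C2 and N7-C3, while C8-N9 drops to a single bond and C2-C3 drops from a triple to a double bond. The changed group therefore stands directly on an atom that gains a bond, and N7, the other atom that gains one, lies two bonds away from C8. What does the swap do to the barrier? Does its reach stop at C8-C2, or does it extend to N7-C3? And where does each reaction end?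

The barrier comes first. Unless something else is named, barriers are counted from the separated molecules and given in electronic energy, in the gas phase, at ωB97M-V/def2-TZVP//B3LYP-D3(BJ)/def2-SVP. In the calculation, from the acetyl member to the methoxycarbonyl member the barrier in electronic energy above the separated molecules at ωB97M-V/def2-TZVP//B3LYP-D3(BJ)/def2-SVP in the gas phase goes up by 1.4 kcal/mol, from 16.0 kcal/mol to 17.4 kcal/mol.

What do the two transition states look like? In each member the reacting atoms form a ring of five atoms, and the arrangement is s-trans: the oxygen of the carbonyl group on C8 lies on the side of its bond to C8 away from the double bond C8-N9.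

The bond to ask about next is C8-C2, on the atom that carries the change, and then N7-C3. Bond orders are Wiberg bond orders in the IAO basis, at B3LYP-D3(BJ)/def2-SVP. How far has each of the two come, and how evenly do they move? Setting the members side by side, the two members are about the same in the mean share of their change in bond order that the two forming bonds have made, the share of its change in bond order that C8-C2 has made, the share of its change in bond order that N7-C3 has made and the synchronicity, all at the transition state. And where does the saddle point stand on the path? Here the transition state is early in both members.

Each product, `COC(OC)[C:3]1=[CH:2][C@H:8](C(C)=O)[N:9]=[N:7]1` and `COC(=O)[C@H:8]1[CH:2]=[C:3](C(OC)OC)[N:7]=[N:9]1`, holds a ring of five atoms, with the changed group on C8 and the dimethoxymethyl group on C3. How do the two reactions compare at this end of the path? The calculation finds that the reaction energy in electronic energy between the separate, relaxed molecules of the two sides at ωB97M-V/def2-TZVP//B3LYP-D3(BJ)/def2-SVP in the gas phase for the acetyl member, -50.9 kcal/mol, is lower than that for the methoxycarbonyl member, -49.4 kcal/mol.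

And the two barriers at the level of the geometries? There, the barrier in electronic energy above the separated molecules at B3LYP-D3(BJ)/def2-SVP in the gas phase for the acetyl member, 12.2 kcal/mol, is lower than that for the methoxycarbonyl member, 13.8 kcal/mol.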